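Notes to self. Reading off the drawing in `COC/[CH:6]=[CH:9]/[CH2:7][B:1]1OCCO1>>COC[C@@H:6]([CH:9]=[CH2:7])[B:1]1OCCO1`: the left-hand molecule carries a methoxymethyl group on C6 and a boron substituent on C7, with C9 standing between those two carbons.

As drawn, from left to right, this step is a 1,3-borotropic shift of an allylboron compound.

C6 and C9 are the two alkene carbons of the reactant. Each has one hydrogen, and the double bond is drawn trans. On the far side of C6 comes a methylene carbon, then the ether oxygen, then a methyl group. C7 is a methylene carbon with two hydrogens, a single bond to C9 and a single bond to B1. B1 has three single bonds: one to C7 and two to oxygen. No atom in either structure has a formal charge.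

The two oxygens on boron are joined through a two-carbon glycol bridge. That ring has five members: boron, two oxygens and two methylene carbons. Nothing in the ring changes between the two sides of the arrow, and the same goes for the methoxymethyl group.

The changes all lie among B1, C6, C9 and C7. B1-C7 breaks. B1-C6 forms. C7-C9 rises to a double bond. C9-C6 drops to a single bond. No hydrogen changes its carbon, and the two sides are isomers.

What is new in the product: a terminal vinyl group, made of C9 and C7, with C7 now a methylene end free of boron. C6 now bears four different substituents: hydrogen, the methoxymethyl group, that vinyl group and B1. It is a stereocentre as drawn.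

The geometries come from B3LYP-D3(BJ)/def2-SVP; the barriers, electronic energies in the gas phase, count from the reactant at its lowest located minimum. From B3LYP/def2-SVP to B3LYP-D3(BJ)/def2-SVP this step's barrier goes from 43.7 kcal/mol to 41.8 kcal/mol: by -1.9 kcal/mol. The 131 steps of its class computed alike show -2.2 kcal/mol in the median for that change, eight of ten between -3.0 kcal/mol and -1.4 kcal/mol: this step lies inside that span. For a next step of this class computed alike: add the class's median to the barrier at B3LYP/def2-SVP and allow for 0.8 kcal/mol: in eight of ten or more of these steps the sum lay that near the barrier at B3LYP-D3(BJ)/def2-SVP. For this step too the sum came within the allowance: 41.5 kcal/mol, 0.3 kcal/mol from its barrier at B3LYP-D3(BJ)/def2-SVP; taken as it is, the barrier at B3LYP/def2-SVP misses that at B3LYP-D3(BJ)/def2-SVP by 1.9 kcal/mol; this step is one of the 131 steps counted.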